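`CC(=O)/[CH:1]=[N+:3](/C)[O-:8].C1CC([CH:6]=[CH2:7])C1`

Five atoms make up the ring in which the bonds of this case change: C1, N3 and O8 on one partner, C6 and C7 on the other. The reaction as drawn is `CC(=O)/[CH:1]=[N+:3](/C)[O-:8].C1CC([CH:6]=[CH2:7])C1>>CC(=O)[C@H:1]1[N:3](C)[O:8][C@@H:6](C2CCC2)[CH2:7]1`. The step drawn here, read from left to right, is a 1,3-dipolar cycloaddition of a nitrone to an alkene.

The partners are the nitrone `CC(=O)/[CH:1]=[N+:3](/C)[O-:8]` and the alkene `C1CC([CH:6]=[CH2:7])C1`. In the nitrone, C1 carries a hydrogen and the acetyl group and is double-bonded to N3; N3 carries a methyl group and O8, and the drawing places a positive charge on N3 and a negative charge on O8. In the alkene, C6 carries a hydrogen and the cyclobutyl group and is double-bonded to C7, a methylene end. The product `CC(=O)[C@H:1]1[N:3](C)[O:8][C@@H:6](C2CCC2)[CH2:7]1` contains the ring, now with no formal charges. In that ring C1 is bonded to N3 and C7, C6 to C7 and O8, and O8 to N3. Two bonds form, C1-C7 and O8-C6. C1-N3 drops to a single bond, and C7-C6 drops to a single bond. The carbonyl group stays on C1, the cyclobutyl group on C6, and the methyl group on N3. In the calculation the transition state is exo, with cyclobutyl as the reference group, and s-trans at the carbonyl group on C1.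

The drawing names the bonds that change; the remaining matters belong to the calculation. Its conventions come next: unless something else is named, barriers are counted from the complex of the two partners and given in electronic energy, in the gas phase, at B3LYP-D3(BJ)/def2-SVP. Alongside that, charges are IAO charges and bond orders are Wiberg bond orders in the IAO basis.

Along the path, the pairs of atoms to watch are C1 with C7 and O8 with C6. 27% of the way along the stretch of the path in which the bonds change, the electronic energy at B3LYP-D3(BJ)/def2-SVP in the gas phase lies 10.2 kcal/mol above the complex of the two partners; C1-C7 measures 2.43 Å (bond order 0.16), O8-C6 measures 2.32 Å (0.15).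

Where does the transition state lie? The transition state is reached at 48% of the stretch of the path in which the bonds change. How early or late is that point? Early or late is judged here by the bond orders: on average the two forming bonds have come 38% of their way at the transition state (early under 40%, late over 60%), which makes it early; the place on the way, in per cent of the stretch, is a second measure. How high does the saddle point stand? The calculation gives a 13.8 kcal/mol barrier at B3LYP-D3(BJ)/def2-SVP in the gas phase, in electronic energy, above the complex of the two partners. Beside it stands a 16.2 kcal/mol barrier at ωB97M-V/def2-TZVP//B3LYP-D3(BJ)/def2-SVP in the gas phase, in electronic energy, above the complex of the two partners. The path runs in one stage.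

Past the saddle point, the bonds to look at remain C1-C7 and O8-C6. 97% of the way along the stretch of the path in which the bonds change, the electronic energy at B3LYP-D3(BJ)/def2-SVP in the gas phase lies 13.9 kcal/mol below the complex of the two partners; C1-C7 measures 1.59 Å (bond order 0.93), O8-C6 measures 1.60 Å (0.84). From the point at 97% of that stretch the energy has 9.8 kcal/mol yet to fall to the minimum at the product end of the path. The computed step has a -23.7 kcal/mol reaction energy at B3LYP-D3(BJ)/def2-SVP in the gas phase, in electronic energy, between the minima at the two ends of the path.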